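`CC[C@@:9]1(c2cc(F)cc(F)c2)[CH2:2][C:4](=O)[O:1]1`

Study notes, one step: a four-membered lactone ring coming apart. Start with the drawing. C9 carries an ethyl group and an aryl ring with two fluorines, and it stands in the ring between C2 and O1. The two fluorines stand meta to the aryl carbon that joins C9. C9 is also the one stereocentre of the reactant. Next to it, C2 is a plain methylene, bonded to C9 on one side and to C4 on the other. C4 is the carbonyl carbon of the lactone: it bears a carbonyl oxygen outside the ring and is bonded to O1 inside it. O1 is the ring oxygen, bridging C4 and C9. The ring therefore runs C9, C2, C4, O1 and back to C9.

Here is the step as drawn: `CC[C@@:9]1(c2cc(F)cc(F)c2)[CH2:2][C:4](=O)[O:1]1>>CC[C:9](c1cc(F)cc(F)c1)=[O:1].O=[C:4]=[CH2:2]`.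

The step drawn here, read from left to right, is a [2+2] cycloreversion of a beta-lactone to a ketene and a carbonyl compound.

Read across the arrow, C2-C9 breaks and O1-C4 breaks. C2-C4 rises to a double bond in the ketene fragment, and C9-O1 rises to a double bond in the carbonyl fragment. No bond joins the two fragments on the right-hand side.

What should happen, from these structures alone? One would expect the ring to open unevenly. The forecaster reasoned that C2-C9 should stretch first. It thought that this stretching would put positive character on C9. It expected the aryl ring and the lone pairs of O1 to stabilise that charge. Negative character left on C2 should spread onto the carbonyl at C4 as an enolate. The forecaster reasoned that O1-C4 would let go only afterwards, with the enolate oxygen pushing out to form the ketene. The forecaster judged that the transition state would lie roughly midway in overall progress. Behind that saddle point the forecaster expected a stretched-out, intermediate-like region, and it reasoned that the single transition state would govern a descent in two stages. The forecaster argued that the barrier would have to pay for breaking two bonds with partial charge separation, and it assumed that no bond formation would compensate.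

Now the calculation, walked from the reactant end. Two conventions come before any energy. The level is B3LYP-D3(BJ)/def2-SVP in the gas phase and the energies are given in electronic energy, unless something else is named; a barrier is counted from the minimum at the reactant end of the path. Bond orders are Wiberg bond orders in the IAO basis.

The things to watch along the path are the two ring bonds that break, each with its length and its bond order. Take a point near the start of the stretch in question. At 3% of the stretch of the path in which the bonds change the electronic energy at B3LYP-D3(BJ)/def2-SVP in the gas phase is 16.6 kcal/mol above the minimum at the reactant end of the path, with C2-C9 at 1.66 Å (bond order 0.92), O1-C4 at 1.39 Å (0.98).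

Where does the transition state lie? The transition state lies at 59% of the stretch of the path in which the bonds change. The same two ring bonds are the next thing to look at, now at the saddle point. At 59% of the stretch of the path in which the bonds change the electronic energy at B3LYP-D3(BJ)/def2-SVP in the gas phase is 49.1 kcal/mol above the minimum at the reactant end of the path, with C2-C9 at 2.41 Å (bond order 0.28), O1-C4 at 1.64 Å (0.58). At 59% of that stretch the path is not yet at its end: the energy there lies 26.3 kcal/mol above the minimum at the product end of the path. The calculation gives a reaction energy of 22.8 kcal/mol in electronic energy between the minima at the two ends of the path at B3LYP-D3(BJ)/def2-SVP in the gas phase.

How high is the climb from the reactant end? The climb comes out as a 49.1 kcal/mol barrier in electronic energy above the minimum at the reactant end of the path at B3LYP-D3(BJ)/def2-SVP in the gas phase. Beside it stands a 55.7 kcal/mol barrier in electronic energy above the minimum at the reactant end of the path at ωB97M-V/def2-TZVP//B3LYP-D3(BJ)/def2-SVP in the gas phase. The blind forecast of 42.0 kcal/mol for the barrier in electronic energy above the minimum at the reactant end of the path at B3LYP-D3(BJ)/def2-SVP in the gas phase lies 7.1 kcal/mol under the calculated value.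

Now the place of the saddle point among the bond changes: the blind forecast that the transition state would be central holds: judged by how far the bond changes have come, the transition state is central.

Do the two ring bonds change together or one after the other? C2-C9 is half changed at 46% of the stretch of the path in which the bonds change, and O1-C4 is half changed at 63% of that stretch. At the transition state, C2-C9 is further along than O1-C4. On the sequence, the blind forecast that C2-C9 would change before O1-C4 along the path has the numbers leaning in its favour: they put C2-C9 ahead, though not by enough on every measure for a firm call.

Last, the shape of the whole path: the forecast that the path would run in two stages does not hold: the path runs in one stage.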